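The forecaster could see the structures of the step, `C[C:7]1(C)[CH:8]=[CH:2][C:9](C(F)(F)F)=[CH:6][S:5]1>>C[C:7](C)=[CH:8]/[CH:2]=[C:9](/C(F)(F)F)[CH:6]=[S:5]`, along with the bonds that change, the level and the medium; it could see no number of the calculation. As drawn, from left to right, this step is a six-electron ring opening of a 2H-thiopyran, in which the bond from sulfur to the saturated ring carbon breaks, to an open-chain thiocarbonyl compound with a cis middle double bond.

The ring as drawn has six atoms: S5, C6, C9, C2, C8 and C7. Sulfur is bonded to C6 and to C7, and C7 carries two methyl groups. The trifluoromethyl group sits on C9, while C6, C2 and C8 each carry one hydrogen. The chain from C6 through C9 and C2 to C8 links the two ends of the bond that breaks. In the ring, C8-C2 and C9-C6 are drawn double. In the open chain, the double bonds stand at C7-C8, C2-C9 and S5-C6. As drawn, S5-C7 breaks and no new ring bond closes, so the six ring atoms end up as a chain.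

The forecaster reasoned that sulfur was the key to the energy of the step. It reasoned that a carbon-sulfur double bond is a weak pi bond next to that of a carbonyl. The open thiocarbonyl form should therefore lie above the cyclic thiopyran. The step was expected to be clearly endergonic. The forecaster concluded that the transition state should be late and should resemble the open product. The forecaster thought of S5-C7 as a long and soft single bond. It expected that bond to be strongly stretched at the saddle point. The forecaster judged that the barrier should combine the intrinsic cost of the ring opening with the unfavourable energy of making a thiocarbonyl group.

Along the computed route from ring to open chain, the path has a single stage. How high does the step climb from the ring? Unless something else is named, an energy here is a free energy (low modes after Grimme, 1 atm) at M06-2X/def2-TZVP on geometries from B3LYP-D3(BJ)/def2-SVP in the gas phase and a barrier is counted from the reactant at its lowest located minimum. The step carries a reaction energy of 17.1 kcal/mol at M06-2X/def2-TZVP//B3LYP-D3(BJ)/def2-SVP in the gas phase, in free energy (low modes after Grimme, 1 atm), between the reactant and the product, each at its lowest located minimum. Two continuum media give a check on the climb. At B3LYP-D3(BJ)/def2-SVP, in electronic energy, the SMD (solvation model based on density) continuum model of acetonitrile in place of the gas phase moves the barrier, counted from the reactant at its lowest located minimum, by 0.6 kcal/mol: the two values count as about the same. For the second solvent, at B3LYP-D3(BJ)/def2-SVP, in electronic energy, the SMD (solvation model based on density) continuum model of toluene in place of the gas phase moves the barrier, counted from the reactant at its lowest located minimum, by 0.4 kcal/mol: the two values count as about the same. Five methods can then be set side by side. On the geometries optimised at B3LYP-D3(BJ)/def2-SVP, the saddle point's and those of the minima on both sides, the barrier in free energy (low modes after Grimme, 1 atm) above the reactant at its lowest located minimum in the gas phase comes to 21.9 kcal/mol at B3LYP-D3(BJ)/def2-SVP, 21.0 kcal/mol at B3LYP/6-31G(d), 21.3 kcal/mol at B3LYP-D3(BJ)/6-31G(d), 22.6 kcal/mol at B3LYP-D3(BJ)/def2-TZVP and 28.9 kcal/mol at M06-2X/def2-TZVP. The blind forecast of 29.0 kcal/mol for the barrier in free energy (low modes after Grimme, 1 atm) above the reactant at its lowest located minimum at M06-2X/def2-TZVP//B3LYP-D3(BJ)/def2-SVP in the gas phase came out 0.1 kcal/mol too high, which counts as a hit.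

How far has the breaking bond stretched at the saddle point? The optimised structures have S5-C7 measuring 1.87 Å at the reactant end of the path and then S5-C7 measuring 2.72 Å at the transition state. The forecast of 2.45 Å for S5-C7 came out 0.27 Å too short.

Bonding comes next: the bond orders are of Wiberg's kind, in the IAO basis and the charges are IAO charges, at B3LYP-D3(BJ)/def2-SVP. The two ends of the breaking bond carry a charge of 0.19 e on S5 at the reactant end of the path and a charge of -0.01 e on C7. The same two atoms then carry a charge of -0.06 e on S5 at the transition state and a charge of 0.14 e on C7. The breaking bond retains a bond order of 0.23 for S5-C7. The bond that becomes the thiocarbonyl group shows a bond order of 1.61 for S5-C6. Two bonds of the chain show a bond order of 1.48 for C7-C8 and a bond order of 1.42 for C2-C9. The two bonds drawn double in the ring show a bond order of 1.36 for C8-C2 and a bond order of 1.31 for C9-C6. S5-C7 has made 79% of its change in bond order. The blind forecast that the transition state would be late holds: the saddle point is late.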